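`O=C[C:5]1=[CH:3][C@H:9](c2ccccc2)[N:2]=[N:6][CH2:8]1`

In both reactants a phenyl group sits on C9 and the varied group on C5: formyl in `O=C[C:5]1=[CH:3][C@H:9](c2ccccc2)[N:2]=[N:6][CH2:8]1` and methoxycarbonyloxy in `COC(=O)O[C:5]1=[CH:3][C@H:9](c2ccccc2)[N:2]=[N:6][CH2:8]1`. Each reactant is a six-membered ring holding one carbon-carbon double bond and one nitrogen-nitrogen double bond. The formyl group joins its ring through carbon, and the methoxycarbonyloxy group joins through oxygen. In the step, C9-N2 and C8-N6 break, N2-N6 rises to a triple bond, and dinitrogen leaves. Of the four remaining carbons, C9-C3 rises to a double bond, C5-C8 rises to a double bond, and C3-C5 drops to a single bond. The varied group stands on C5, directly bonded to C8, whose bond to N6 breaks, and two bonds from C9, whose bond to N2 breaks.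

From the structures alone the forecaster reasoned that a formyl group on C5 would stay conjugated as the ring opens. It expected a conjugated path from the phenyl group at C9 through C3 and C5 to the carbonyl to stabilise the transition state more than the reactant. The forecaster judged the oxygen-bound methoxycarbonyloxy group a weaker pi partner. It expected only a small gain from the lone pairs of that group. The forecaster concluded that the formyl member would have the lower barrier, and it guessed the size of the gap.

Energies are given in electronic energy at ωB97M-V/def2-TZVP//B3LYP-D3(BJ)/def2-SVP in the gas phase, unless something else is named, and a barrier is counted from the reactant at its lowest located minimum. The blind forecast that the formyl member would have the lower barrier holds: the barrier in electronic energy above the reactant at its lowest located minimum at ωB97M-V/def2-TZVP//B3LYP-D3(BJ)/def2-SVP in the gas phase for the methoxycarbonyloxy member, 11.7 kcal/mol, is higher than that for the formyl member, 8.4 kcal/mol. On the size of the difference, the blind forecast of 2.0 kcal/mol for the gap by which the formyl member would lie below the other, both barriers taken in electronic energy above the reactant at its lowest located minimum at ωB97M-V/def2-TZVP//B3LYP-D3(BJ)/def2-SVP in the gas phase, came out 1.3 kcal/mol too small, which counts as a hit. In the calculation, the barrier in electronic energy above the reactant at its lowest located minimum at ωB97M-V/def2-TZVP//B3LYP-D3(BJ)/def2-SVP in the gas phase of the formyl member lies 3.3 kcal/mol below that of the methoxycarbonyloxy member.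

The transition states come next, and C8-N6, on the carbon bonded to C5, is the bond to ask about. C8-N6 at the transition state of the formyl member, 1.62 Å, is shorter than that bond at the transition state of the methoxycarbonyloxy member, 1.71 Å. By bond order is meant the Wiberg bond order in the IAO basis, at B3LYP-D3(BJ)/def2-SVP. The share of its change in bond order that C8-N6 has made at the transition state of the methoxycarbonyloxy member, 27%, is larger than that at the transition state of the formyl member, 18%. Turning to the other breaking bond, the two members are about the same in the C9-N2 distance and the share of its change in bond order that C9-N2 has made, all at the transition state. C9-N2 at the transition state of the formyl member, 1.91 Å, is longer than C8-N6, 1.62 Å; C9-N2 at the transition state of the methoxycarbonyloxy member, 1.89 Å, is longer than C8-N6, 1.71 Å. The transition state is early in both members. Where the step ends, the reaction energy in electronic energy between the separate, relaxed molecules of the two sides at ωB97M-V/def2-TZVP//B3LYP-D3(BJ)/def2-SVP in the gas phase for the methoxycarbonyloxy member, -38.9 kcal/mol, and that for the formyl member, -39.1 kcal/mol, are about the same.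

And does the barrier go along with the C8-N6 distance at the transition state? In this pair the lower barrier in electronic energy above the reactant at its lowest located minimum at ωB97M-V/def2-TZVP//B3LYP-D3(BJ)/def2-SVP in the gas phase goes with the shorter C8-N6 distance at the transition state.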